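The bonds to be made and broken are read from the atom labels of the reaction as drawn: `COc1ccc([C:4]2=[CH:1][C@H:9](C)[O:5]2)cc1>>COc1ccc([C:4](/[CH:1]=[CH:9]/C)=[O:5])cc1`. The step drawn here, read from left to right, is a four-electron ring opening of a 2H-oxete. One bond breaks, O5-C9, and no bond forms between atoms that were apart in the reactant. Three further bonds change between atoms that are already joined: O5-C4 rises to a double bond, C1-C9 rises to a double bond, and C4-C1 drops to a single bond. Reactant and product are isomers, and the step involves one molecule alone.

The reactant consists of a four-membered ring and a benzene ring attached to it. The four-membered ring holds three carbons and one oxygen, and it contains one carbon-carbon double bond. Read round that ring by its labels, C4 is double-bonded to C1, C1 is singly bonded to C9, C9 is singly bonded to O5, and O5 is singly bonded to C4. C4 bears the benzene ring, which carries a methoxy group para to the point of attachment. C1 bears one hydrogen. C9 is the saturated ring carbon: it bears one hydrogen and a methyl group, and it is the one stereocentre of the molecule, drawn as a single enantiomer. O5 bears no substituent and stands between C4 and C9, which makes it the oxygen of a cyclic enol ether. The methoxy group, the benzene ring and the methyl group lie outside the bonds that change.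

The product is an open-chain aryl ketone. Its new carbonyl group is O5 on C4, and its new alkene joins C1 and C9, drawn trans, with a hydrogen on each of these two carbons. The stereocentre of the reactant is absent from it.

In this class one molecule passes through the saddle point; level, geometries and harmonic frequencies: B3LYP-D3(BJ)/def2-SVP; an ideal gas, 298.15 K, 1 atm; barriers count from the reactant at its lowest located minimum. The Gibbs free energy of activation is the electronic barrier plus the changes in zero-point energy and thermal enthalpy, plus the entropy term, which is minus the temperature times the change in entropy. A correction of -2.2 kcal/mol leads from 22.7 kcal/mol in electronic energy to 20.5 kcal/mol in free energy. One molecule keeps its translation and nearly all its rotation: the entropy term alone comes to -0.5 kcal/mol. Over 212 counted reactions of the class: a median of -1.9 kcal/mol, -2.6 kcal/mol to -1.0 kcal/mol for four in five; here it lies inside that range. For a further reaction of the class: its electronic barrier less 1.9 kcal/mol, margin 0.9 kcal/mol: enough in at least four of five counted reactions. Here: 20.8 kcal/mol with the median correction, 20.5 kcal/mol by the calculation: 0.3 kcal/mol apart, inside the margin.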